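I read the drawing before anything else. The reaction of the trifluoromethyl member is `C/[N+:3]([O-:8])=[CH:5]/c1ccccc1Cl.C[C:4]#[C:7]C(F)(F)F>>C[N:3]1[O:8][C:4](C)=[C:7](C(F)(F)F)[C@@H:5]1c1ccccc1Cl`. C5 carries the chlorophenyl ring and one hydrogen. N3 carries a methyl group and O8. In the partner `C[C:4]#[C:7]C(F)(F)F`, C4 bears a methyl group and C7 bears the trifluoromethyl group. The hydroxymethyl member has the same first molecule, and its partner is `C[C:4]#[C:7]CO`. That is the one change. It sits directly on C7, and C7 is an atom on which a new bond forms.

What must happen is plain from the ends of the drawing. Two bonds form, C5-C7 and O8-C4. C5-N3 drops to a single bond. C4 and C7 are joined by a double bond in the drawn product `CC1=C(C(F)(F)F)[C@H](c2ccccc2Cl)N(C)O1`, which has a ring of five atoms. I settle on that and move to the effect of the group.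

The forecaster assumed that the nitrone would be the electron-rich side. The barrier should then depend mainly on how low the empty orbital of the alkyne sits. The forecaster reasoned that the trifluoromethyl group would pull that orbital down. It expected C7 to become electron-poor and C4 to keep more electron density, which is probably mistaken, since a trifluoromethyl group usually makes the far carbon, here C4, the electron-poor end. On the forecaster's premise, C5 should attack C7 and O8 should close onto C4. A stronger orbital interaction and better charge complementarity should lower the barrier. The forecaster judged the hydroxymethyl group to be close to neutral. That group would leave the alkyne about as unreactive as a plain dialkyl alkyne. The forecaster concluded that the trifluoromethyl member would have the lower barrier and guessed the size of the gap as well.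

Now for energies: what follows is electronic energy at ωB97M-V/def2-TZVP on geometries from B3LYP-D3(BJ)/def2-SVP in the gas phase, with each barrier counted from the separated molecules, wherever nothing else is named. The blind forecast that the trifluoromethyl member would have the lower barrier holds: the barrier in electronic energy above the separated molecules at ωB97M-V/def2-TZVP//B3LYP-D3(BJ)/def2-SVP in the gas phase for the trifluoromethyl member, 10.0 kcal/mol, is lower than that for the hydroxymethyl member, 14.1 kcal/mol. On the size of the gap, the blind forecast of 3.0 kcal/mol for the gap by which the trifluoromethyl member would lie below the other, both barriers taken in electronic energy above the separated molecules at ωB97M-V/def2-TZVP//B3LYP-D3(BJ)/def2-SVP in the gas phase, came out 1.1 kcal/mol too small, which counts as a hit. From one member to the other, the barrier in electronic energy above the separated molecules at ωB97M-V/def2-TZVP//B3LYP-D3(BJ)/def2-SVP in the gas phase of the hydroxymethyl member lies 4.1 kcal/mol above that of the trifluoromethyl member.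

I go to the transition states next, and I look at the two new bonds. Bond orders are Wiberg bond orders in the IAO basis, at B3LYP-D3(BJ)/def2-SVP. The optimised structure has C5-C7 at 2.26 Å and O8-C4 at 2.04 Å at the transition state of the trifluoromethyl member. The other member's structure has C5-C7 at 2.23 Å and O8-C4 at 2.07 Å at the transition state of the hydroxymethyl member. I set the two side by side: the two members are about the same in the O8-C4 distance, the share of its change in bond order that C5-C7 has made and the share of its change in bond order that O8-C4 has made, all at the transition state. Within the trifluoromethyl member, at the transition state of the trifluoromethyl member, O8-C4 and C5-C7 are about equally far along. On the position along the path, the transition state is early in both members.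

Where does the step end? The reaction energy in electronic energy between the separate, relaxed molecules of the two sides at ωB97M-V/def2-TZVP//B3LYP-D3(BJ)/def2-SVP in the gas phase for the hydroxymethyl member, -50.7 kcal/mol, is higher than that for the trifluoromethyl member, -53.9 kcal/mol.

I take one last look at the barriers, from the energies of the geometry calculation. The barrier in electronic energy above the separated molecules at B3LYP-D3(BJ)/def2-SVP in the gas phase for the hydroxymethyl member, 9.6 kcal/mol, is higher than that for the trifluoromethyl member, 5.8 kcal/mol.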